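The opening thought of the forecaster on seeing `C[C:2](=[O:6])/[CH:3]=[CH:5]/C(F)(F)F.CO/[CH:1]=[CH:7]\C>>CO[C@@H:1]1[O:6][C:2](C)=[CH:3][C@@H:5](C(F)(F)F)[C@@H:7]1C` was that the substituents would push strongly in one direction. As drawn, from left to right, this step is a hetero-Diels-Alder reaction of a heterodiene with an alkene. Partner A is `C[C:2](=[O:6])/[CH:3]=[CH:5]/C(F)(F)F`, which bears C2, C3, C5 and O6, and partner B is `C/[CH:7]=[CH:1]\OC`, which bears C1 and C7. In partner A, C2 bears a methyl group and the carbonyl oxygen O6, C3 joins C2 to C5, and C5 bears the trifluoromethyl group. In partner B, C1 bears the methoxy group, C7 bears a methyl group, and a double bond joins the two. As drawn, C5-C7 forms and O6-C1 forms, and these two new bonds close a ring of six atoms. C3-C2 rises to a double bond, while C5-C3, C2-O6 and C7-C1 each drop to a single bond.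

The forecaster reasoned that the trifluoromethyl group should drain electron density from C5. It reasoned that the methoxy group on C1 should make C7 the nucleophilic site. The forecaster expected a C5-C7 bond that would be short at the transition state and an O6-C1 bond that would still be long and weakly engaged. The forecaster concluded that the transition state should sit early because the oxygen-carbon bond would be far from formed. The forecaster assumed that strong activation should ease the electronic climb, and it reasoned that the free energy from the complex should add an entropic penalty.

What must be known, then, is whether a saddle point joins the two ends of the path. The calculation locates a transition state with a single imaginary frequency of 414i cm-1, and the path runs in one stage. How long is the carbon-carbon contact there? The optimised structure has C5-C7 measuring 2.06 Å at the transition state. The forecast of 2.05 Å for C5-C7 turned out 0.01 Å too short, which counts as a hit. And the contact between oxygen and carbon? The same structure has O6-C1 measuring 2.30 Å. The forecast of 2.65 Å for O6-C1 turned out 0.35 Å too long. For scale, the finished ring has C5-C7 measuring 1.54 Å at the product end of the path and O6-C1 measuring 1.42 Å.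

Lengths leave a question open: how much bond is present at the saddle point? By bond order is meant the Wiberg bond order in the IAO basis, by charge the IAO charge. The forming bonds stand at a bond order of 0.48 for C5-C7 at the transition state and a bond order of 0.20 for O6-C1. How much of its change has each one made? C5-C7 has made 49% of its change in bond order, and O6-C1 has made 22% of its change in bond order. The two forming bonds have made 35% of their change in bond order on average, and the structure has a synchronicity of 0.61 at the transition state. The blind forecast that the transition state would be early holds: this is an early transition state. Between the two forming bonds, C5-C7 is further along than O6-C1 at the transition state. And the motion across the saddle point? C5-C7 makes up 77% of the stretching of the two forming bonds in the imaginary mode. The framework of partner A has meanwhile reached a bond order of 1.33 for C3-C2 at the transition state, a bond order of 1.36 for C5-C3 and a bond order of 1.50 for C2-O6.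

Energies come next: unless the sentence names something else, read every energy as free energy (harmonic, 1 M) at B3LYP-D3(BJ)/def2-SVP in the gas phase and every barrier as measured from the complex of the two partners. The path computed for this step runs through the exo saddle point. What do the frontier orbitals of the two partners show? The gap from the HOMO of partner A to the LUMO of partner B, 8.3 eV, is larger than the gap from the HOMO of partner B to the LUMO of partner A, 3.4 eV. Does charge cross between the partners? Partner B has given up 0.33 e of charge at the transition state. What does it cost to bend each partner into its shape at the saddle point? The electronic distortion energy of partner A at B3LYP-D3(BJ)/def2-SVP in the gas phase, 21.2 kcal/mol, is larger than that of partner B, 12.6 kcal/mol. Between its two ends the path shows a -21.7 kcal/mol reaction energy between the minima at the two ends of the path, in free energy (harmonic, 1 M) at B3LYP-D3(BJ)/def2-SVP in the gas phase.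

One question remains: how high does the saddle point stand above the complex? The calculation gives a 24.5 kcal/mol barrier above the complex of the two partners, in free energy (harmonic, 1 M) at B3LYP-D3(BJ)/def2-SVP in the gas phase. The blind forecast of 20.0 kcal/mol for the barrier in free energy (harmonic, 1 M) above the complex of the two partners at B3LYP-D3(BJ)/def2-SVP in the gas phase turned out 4.5 kcal/mol too low.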